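`FC(F)(F)[C:4]#[N+:6][O-:7].FC(F)[C:2]1=[CH:8]CCCC1`

Bonds to make: C4 and O7 of `FC(F)(F)[C:4]#[N+:6][O-:7]` each need a new single bond to one of the two carbons of the ring double bond, C2 and C8, in `FC(F)[C:2]1=[CH:8]CCCC1`. No bond breaks outright: C2-C8 drops to a single bond, and C4-N6, drawn triple on the left, is drawn double on the right.

Quick inventory of the structures. In the first molecule C4 carries the trifluoromethyl group, N6 stands between C4 and O7 with the formal plus charge, and O7 has the formal minus charge. In the second, C2 carries the difluoromethyl group and C8 carries one hydrogen, both in a six-membered ring. The unit of C4, N6 and O7 has two ends, the double bond has two ends, and they can meet in two ways.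

One way is the difluoromethyl-bearing carbon at carbon path, `FC(F)(F)[C:4]#[N+:6][O-:7].FC(F)[C:2]1=[CH:8]CCCC1>>FC(F)[C@:2]12CCCC[C@H:8]1[O:7][N:6]=[C:4]2C(F)(F)F`, with C4-C2 and O7-C8 as the new bonds. The other is the difluoromethyl-bearing carbon at oxygen path, `FC(F)(F)[C:4]#[N+:6][O-:7].FC(F)[C:2]1=[CH:8]CCCC1>>FC(F)[C@:2]12CCCC[C@H:8]1[C:4](C(F)(F)F)=[N:6][O:7]2`, with C4-C8 and O7-C2 as the new bonds. Either way C2 and C8 both become ring-fusion carbons, shared by the six-membered ring and a new five-membered ring, and the trifluoromethyl group stays on C4. What differs is the neighbour. In `FC(F)[C@:2]12CCCC[C@H:8]1[O:7][N:6]=[C:4]2C(F)(F)F` C2 is bonded to C4 and C8 to O7; in `FC(F)[C@:2]12CCCC[C@H:8]1[C:4](C(F)(F)F)=[N:6][O:7]2` the partners are swapped, with C2 bonded to O7 and C8 to C4.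

Open questions, to keep in front of me. How far have the forming bonds come at each transition state? How high is each barrier? Which path does the calculation favour, and by how much? Where do the two transition states differ?

Both paths pass through a transition state in which the reacting atoms form a ring of five atoms. Convention for everything below: bond orders are Wiberg bond orders in the IAO basis and charges are IAO charges, at B3LYP-D3(BJ)/def2-SVP. On position along the path, the transition state is early in both paths. Take the path with C4-C2 and O7-C8 as new bonds: on average the two forming bonds stand at 26% of their change in bond order at the transition state of the difluoromethyl-bearing carbon at carbon path. Now the path with C4-C8 and O7-C2 as new bonds: on average the two forming bonds stand at 24% of their change in bond order at the transition state of the difluoromethyl-bearing carbon at oxygen path.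

On to energies. Unless the sentence names something else, read every energy as electronic energy at ωB97M-V/def2-TZVP on geometries from B3LYP-D3(BJ)/def2-SVP in the gas phase and every barrier as measured from the separated molecules. How high is the barrier on each path? From the difluoromethyl-bearing carbon at carbon path to the difluoromethyl-bearing carbon at oxygen path the barrier in electronic energy above the separated molecules at ωB97M-V/def2-TZVP//B3LYP-D3(BJ)/def2-SVP in the gas phase goes down by 1.9 kcal/mol, from 14.5 kcal/mol to 12.6 kcal/mol. The verdict on the fork, then: the difluoromethyl-bearing carbon at oxygen path is favoured over the difluoromethyl-bearing carbon at carbon path, of the paths computed.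

Now what separates the two transition states, one question at a time. How evenly do the two forming bonds move in each? The synchronicity at the transition state of the difluoromethyl-bearing carbon at oxygen path, 0.77, is smaller than that at the transition state of the difluoromethyl-bearing carbon at carbon path, 0.87. And the charges at the two ends of the unit of C4, N6 and O7? At the carbon end, the charge on C4 at the transition state of the difluoromethyl-bearing carbon at carbon path, -0.07 e, is more negative than that at the transition state of the difluoromethyl-bearing carbon at oxygen path, -0.04 e. At the oxygen end, the charge on O7 at the transition state of the difluoromethyl-bearing carbon at carbon path, -0.28 e, is more positive than that at the transition state of the difluoromethyl-bearing carbon at oxygen path, -0.31 e. What about C2 and C8? The path through C4-C2 shows C2 with a charge of -0.05 e at the transition state of the difluoromethyl-bearing carbon at carbon path beside C8 with a charge of -0.08 e. The path through C4-C8 shows C2 with a charge of 0.00 e at the transition state of the difluoromethyl-bearing carbon at oxygen path beside C8 with a charge of -0.14 e.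

And the two products? The reaction energy in electronic energy between the separate, relaxed molecules of the two sides at ωB97M-V/def2-TZVP//B3LYP-D3(BJ)/def2-SVP in the gas phase on the difluoromethyl-bearing carbon at oxygen path, -55.4 kcal/mol, is lower than that on the difluoromethyl-bearing carbon at carbon path, -54.0 kcal/mol. A closing check on the barriers themselves: the barrier in electronic energy above the separated molecules at B3LYP-D3(BJ)/def2-SVP in the gas phase on the difluoromethyl-bearing carbon at carbon path, 7.7 kcal/mol, and that on the difluoromethyl-bearing carbon at oxygen path, 6.8 kcal/mol, are about the same.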